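On the left of `C1C[N+:6]([O-:4])=[CH:5]C1.C[N:3]=[CH2:1]>>C[N:3]1[O:4][N:6]2CCC[C@H:5]2[CH2:1]1`, C5 is a ring carbon of a cyclic nitrone that bears one hydrogen and sits next to a ring methylene, and N6 carries the oxygen O4; in the imine, C1 is a methylene end and N3 bears a methyl group. The step drawn here, read from left to right, is a 1,3-dipolar cycloaddition of a nitrone to an imine. This way round is one of two ways in which these two partners could add; calculation alone does not settle which way such partners take in an experiment. The nitrone's ring has five atoms: N6, C5 and three methylene carbons. Its C5-N6 bond is drawn double, with a formal positive charge on N6 and a formal negative charge on O4. The imine is an open chain, with C1 double-bonded to N3. The product side holds one neutral bicyclic molecule. C5-C1 is a new bond, and O4-N3 is a new bond. C5-N6 drops to a single bond, and C1-N3 drops to a single bond; no pair of atoms loses its link entirely. The new ring of five atoms runs N3, O4, N6, C5, C1 and shares C5-N6 with the old ring. C5 is a stereocentre in the product as drawn. The comparison is of electronic energies in the gas phase; reaction energies are differences between the separate, relaxed molecules of the two sides; one set of geometries, optimised at B3LYP-D3(BJ)/def2-SVP, serves both levels. From B3LYP-D3(BJ)/def2-SVP to ωB97M-V/def2-TZVP this step's reaction energy goes from 1.2 kcal/mol to -2.8 kcal/mol: a shift of -4.0 kcal/mol; the reaction energy's sign turns between the two levels. In this class, with 73 steps counted, shifts run from -5.4 kcal/mol to -1.5 kcal/mol in eight cases of ten, with a median of -2.9 kcal/mol; not among those counted, this step lies inside that span. As to a further step of the class, take 2.9 kcal/mol off the value at B3LYP-D3(BJ)/def2-SVP, and the result estimates that step's reaction energy at ωB97M-V/def2-TZVP, usually to within 2.5 kcal/mol, that span's farthest reach from its median; that margin is on the change of level alone. On this step: 1.2 kcal/mol less 2.9 kcal/mol gives -1.7 kcal/mol; the calculation at ωB97M-V/def2-TZVP has -2.8 kcal/mol, 1.1 kcal/mol away, inside the margin.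

How often such an estimate holds was counted on some computed cases of the class; for further cases it may hold less often.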